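Here is the structure you have to read: `[C:2](=[O:4])([c:5]1[n:7]cc[nH]1)[NH:8][c:1]1[c:6](C)ccc(NC(=O)c2cc(c(cc2)CN2CCN(CC2)CC)C(F)(F)F)c1`. Begin at the ethyl group, which sits on a piperazine ring. The other nitrogen of that ring carries a methylene link to a benzene ring, and a trifluoromethyl group stands beside the methylene on that ring. From there a carbonyl leads through an amide nitrogen to a second benzene ring. Two neighbouring atoms of this ring matter to you: C6 holds a methyl group, and C1 holds N8. N8 carries H8 and the carbonyl carbon C2, which holds O4 and joins C5 of an imidazole ring. N7 is the ring nitrogen bonded to C5 that carries no hydrogen. What happens about C2-N8? No bond forms or breaks: this is a turn around the bond from carbon to nitrogen of an N-aryl amide. Which way does it go? In the starting form C1 stands on the side of O4, and in the final form H8 does. Where do the figures come from? The origin of energies and structures is OrbMol v2, which is a neural network potential.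

The forecaster, who saw a note on the starting form, the drawing and the kind of step, and no number, took C2-N8 for an ordinary secondary amide link in its usual arrangement, with H8 leaning toward N7 and the hydrogen on the other ring nitrogen leaning toward O4 in a flat chelate. Turning the bond, the forecaster reasoned, would break the donation of the lone pair on N8 into the carbonyl and, near the saddle, remove the contact from H8 to N7, while the contact to O4 survived because that bond did not turn. Against this cost stood the aryl ring on N8, which competed for the lone pair, although the methyl beside C1 twisted the ring and weakened that competition. The electron-poor imidazole seemed to pull both ways, making the carbonyl more demanding while its own conjugation with C2 competed with the nitrogen. The methyl looked likely to add little strain at the saddle, the ring being already twisted. On balance the forecaster placed the barrier a little above that of a simple anilide and pictured C2-N8 stretching at the saddle as N8 pyramidalised.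

Now the calculation. Gas-phase electronic energy is meant, measured from the starting minimum, if nothing else is said. The molecule makes a climb of 7.9 kcal/mol in electronic energy to the saddle point. A single starting conformer underlies the barrier. The guess for the barrier in electronic energy, 19.0 kcal/mol, came out 11.1 kcal/mol too high. Add the thermal terms and you get 8.4 kcal/mol as the free energy of activation at 298 K and one atmosphere (low modes after Grimme). Only one of the two ways over the top was computed. Where does the turn end? The end lies at -0.4 kcal/mol in electronic energy against the start, which counts as level. In free energy at 298 K, the end minus the start is -0.9 kcal/mol. What did the source of these figures learn from? OrbMol v2 was fitted to ωB97M-V/def2-TZVPD. What does the axis do? At the top of the barrier C2-N8 comes to 1.46 Å; it is 1.38 Å in the starting form and 1.39 Å in the final form. For the axis at the transition state the forecast came to 1.43 Å, 0.03 Å too short. And N8 itself? At the top of the barrier the sum of the three bond angles at N8 comes to about 340°; it is 356° in the starting form and 356° in the final form. Now follow the turn around the axis. The torsion angle O4-C2-N8-H8 is about 160° in the starting form, 72° at the top of the barrier and about 5° in the final form. The dihedral angle O4-C2-N8-C1 is about 0° in the starting form, -56° at the top of the barrier and about -150° in the final form. At the top of the barrier both groups on N8 lean toward O4, one on each face of the carbonyl plane. Does the motion stay on one bond? A turn about C1-N8 comes with the motion. The twist about C1-N8 (zero when flat) moves from about 45° through about 40° at the top of the barrier to about 20°. C2-C5 turns as well on the way. The twist about C2-C5 (zero when flat) goes from about 35° in the starting form to about 5° at the top of the barrier and to about 20° in the final form. At the top of the barrier C2-C5 measures 1.47 Å; it is 1.49 Å in the starting form and 1.49 Å in the final form.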